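At the reactant end of the path stand the two partners, and the whole step is drawn as `C/[N:9]=[N+:3](\C)[N-:2]C(=O)C(F)(F)F.C[C:7]#[C:4]C(F)(F)F>>C[N:9]1[N:3](C)[N:2](C(=O)C(F)(F)F)[C:7](C)=[C:4]1C(F)(F)F`. As drawn, from left to right, this step is a 1,3-dipolar cycloaddition of an azimine to an alkyne.

In `C/[N:9]=[N+:3](\C)[N-:2]C(=O)C(F)(F)F` three nitrogen atoms form a chain. N9 carries a methyl group and is joined to N3 by a double bond. N3 carries a second methyl group and a formal positive charge. N2 carries a formal negative charge and the trifluoroacetyl group. In `C[C:7]#[C:4]C(F)(F)F` a triple bond joins C7, which bears a methyl group, to C4, which bears a trifluoromethyl group.

The drawn product `C[N:9]1[N:3](C)[N:2](C(=O)C(F)(F)F)[C:7](C)=[C:4]1C(F)(F)F` has a five-membered ring made up of N9, N3, N2, C7 and C4, and it carries no formal charges. Every substituent stays on the atom that held it on the reactant side. Reading the two sides against each other, N9-C4 forms and N2-C7 forms, N9-N3 drops to a single bond, and C4-C7 drops to a double bond. Each new bond starts at an end of the nitrogen chain, and N3, in the middle, takes part in neither. N9 pairs with the carbon that bears the trifluoromethyl group, and N2 pairs with the carbon that bears the methyl group.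

As a convention for this discussion, unless something else is named, an energy here is an electronic energy at B3LYP-D3(BJ)/def2-SVP in the gas phase, and a barrier is counted from the complex of the two partners. Throughout, the bond orders are of Wiberg's kind, in the IAO basis.

Take the atom pairs N9 with C4 and N2 with C7. In the calculation, 1% into the stretch of the path in which the bonds change, the electronic energy at B3LYP-D3(BJ)/def2-SVP in the gas phase stands at 7.6 kcal/mol above the complex of the two partners; N9-C4 is 2.60 Å long (bond order 0.06), N2-C7 is 2.65 Å long (0.05).

Where does the transition state lie? The transition state comes at 44% of the stretch of the path in which the bonds change. How far have the bond changes come there? Judged by how far the bond changes have come, the transition state is early. How high is that point? The calculation finds a barrier in electronic energy above the complex of the two partners at B3LYP-D3(BJ)/def2-SVP in the gas phase that comes to 14.9 kcal/mol. Beside it stands a barrier in electronic energy above the complex of the two partners at ωB97M-V/def2-TZVP//B3LYP-D3(BJ)/def2-SVP in the gas phase that comes to 17.3 kcal/mol.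

In how many stages do the bonds change? Along the path the bonds change in one stage. Do N9-C4 and N2-C7 change together, or one after the other? Along the path N9-C4 and N2-C7 change together. Which of the two new bonds has come further at the transition state? At the transition state, N9-C4 and N2-C7 are about equally far along. How far along the stretch does each reach its midpoint? N9-C4 is half changed at 58% of the stretch of the path in which the bonds change, and N2-C7 is half changed at 59% of that stretch.

Back to the pairs N9 with C4 and N2 with C7. On the computed path, 74% into the stretch of the path in which the bonds change, the electronic energy at B3LYP-D3(BJ)/def2-SVP in the gas phase stands at 0.7 kcal/mol below the complex of the two partners; N9-C4 is 1.75 Å long (bond order 0.79), N2-C7 is 1.80 Å long (0.71). The point at 74% of that stretch is not the path's end: its energy stands 46.9 kcal/mol above the minimum at the product end of the path. The calculation gives a -47.6 kcal/mol reaction energy in electronic energy between the minima at the two ends of the path at B3LYP-D3(BJ)/def2-SVP in the gas phase.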